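`[H]/N=[C:1](\[O:9]C)[C:3](C)(C)/[C:4](C)=N\[H]`

Look at the ends of this molecule before anything else. C1 carries an imine nitrogen with its hydrogen, and through O9 it carries the methoxy group. C4 also carries an imine nitrogen with its hydrogen, but its other substituent is a methyl group, and no oxygen is bonded to it. Between these two carbons sits C3, a quaternary carbon that bears two methyl groups and is bonded to both C1 and C4. So you have two imine carbons joined through one carbon atom, and a single methoxy group that sits on one of them.

Here is the step as drawn: `[H]/N=[C:1](\[O:9]C)[C:3](C)(C)/[C:4](C)=N\[H]>>C[C:3](C)=[C:1]=N.[H]/N=[C:4](/C)[O:9]C`. What does the drawing ask of these atoms? O9 must end up on C4, so C4-O9 forms and C1-O9 breaks. C3-C4 breaks as well, and the skeleton comes apart into two molecules. C3-C1 rises to a double bond, and C1 ends up with two double bonds, one to C3 and one to its nitrogen. The fragment that holds C1 and C3 is `C[C:3](C)=[C:1]=N`. The fragment that holds C4 and O9 is `[H]/N=[C:4](/C)[O:9]C`, where C4 keeps its methyl group and its imine nitrogen and now bears the methoxy group. That makes one bond that forms and two that break, and at the transition state the reacting atoms form a ring of four atoms: O9, C1, C3 and C4.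

What should you expect from the structures alone? The forecaster reasoned that C4 was electrophilic and that the methoxy oxygen was a nucleophile. It expected the motion to begin with O9 leaning toward C4. The forecaster thought that this growing bond would loosen C1-O9 and C3-C4 and that both would lag behind it. It concluded that C4-O9 would change earlier than C1-O9. The forecaster reasoned that the four-membered ring and the reorganisation of the bonds would set the height of the barrier. From the structures one would expect the path to run in two stages, with oxygen attack and then skeletal cleavage. The forecaster expected the transition state to sit midway.

Now for the calculation, and you will walk along the path from its reactant end. Fix the conventions at the outset: barriers are counted from the minimum at the reactant end of the path; unless something else is named they are given in electronic energy, in the gas phase, at B3LYP-D3(BJ)/def2-SVP. One more convention applies to the bonds: by bond order is meant the Wiberg bond order in the IAO basis, by charge the IAO charge.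

Begin by looking at the distance from O9 to C4 and at the two bonds that must break. 2% into the stretch of the path in which the bonds change, the electronic energy at B3LYP-D3(BJ)/def2-SVP in the gas phase stands at 20.3 kcal/mol above the minimum at the reactant end of the path; C4-O9 is 2.21 Å long (bond order 0.06), C3-C4 is 1.56 Å long (0.93), C1-O9 is 1.43 Å long (0.94).

Now walk on to the top of the climb. Where does the transition state lie? The transition state lies at 58% of the stretch of the path in which the bonds change. The blind forecast that the transition state would be central holds: judged by how far the bond changes have come, the transition state is central.

How high is that top? The climb comes out as a 75.0 kcal/mol barrier in electronic energy above the minimum at the reactant end of the path at B3LYP-D3(BJ)/def2-SVP in the gas phase. Beside it stands a 79.0 kcal/mol barrier in electronic energy above the minimum at the reactant end of the path at ωB97M-V/def2-TZVP//B3LYP-D3(BJ)/def2-SVP in the gas phase. As for the height, the blind forecast of 38.0 kcal/mol for the barrier in electronic energy above the minimum at the reactant end of the path at B3LYP-D3(BJ)/def2-SVP in the gas phase came out 37.0 kcal/mol too low.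

Do the bonds change together or one after the other? Take the two breaking bonds to begin with: along the path C3-C4 lags behind C1-O9. Turning to O9 and its two carbons, the blind forecast that C4-O9 would change before C1-O9 along the path has the numbers leaning against it: the bond orders past the top put C1-O9 ahead, though the lead is not wide enough on every measure for a firm call. How many stages does the path have? The forecast that the path would run in two stages does not hold: the path has a single stage.

Past the top, look again at the same three bonds. 74% into the stretch of the path in which the bonds change, the electronic energy at B3LYP-D3(BJ)/def2-SVP in the gas phase stands at 67.1 kcal/mol above the minimum at the reactant end of the path; C4-O9 is 1.53 Å long (bond order 0.78), C3-C4 is 2.02 Å long (0.32), C1-O9 is 2.17 Å long (0.10). The point at 74% of that stretch is not the path's end: its energy stands 49.5 kcal/mol above the minimum at the product end of the path. The calculation gives a reaction energy in electronic energy between the minima at the two ends of the path at B3LYP-D3(BJ)/def2-SVP in the gas phase that comes to 17.6 kcal/mol.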